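`CC(C)/[CH:7]=[S+:3]/[O-:1].CC(C)O[CH:4]=[CH2:9]`

Two bonds have to be made in this step, C7-C9 and O1-C4. No bond has to be broken outright, yet C7-S3 drops to a single bond and C9-C4 drops to a single bond as well. S3-O1 is drawn as a single bond on both sides. The reaction as drawn is `CC(C)/[CH:7]=[S+:3]/[O-:1].CC(C)O[CH:4]=[CH2:9]>>CC(C)O[C@H:4]1[O:1][S:3][C@@H:7](C(C)C)[CH2:9]1`. As drawn, from left to right, this step is a 1,3-dipolar cycloaddition of a sulfine (a thiocarbonyl oxide) to an alkene.

The sulfine, `CC(C)/[CH:7]=[S+:3]/[O-:1]`, carries an isopropyl group on C7, and C7 also bears one hydrogen and is double-bonded to S3. S3 holds the formal positive charge, and O1, bound to S3 alone, holds the formal negative one. The alkene, `[CH2:9]=[CH:4]OC(C)C`, has an isopropoxy group on C4, and C9 is its methylene end. The new bonds link the two outer atoms of the chain C7, S3, O1 to the two alkene carbons: C7 joins the methylene end C9, and O1 joins C4, the carbon that bears the isopropoxy group. The product, `CC(C)O[C@@H:4]1[CH2:9][C@H:7](C(C)C)[S:3][O:1]1`, contains a ring of five atoms, O1, S3, C7, C9 and C4, with the isopropyl group on C7 and the isopropoxy group on C4. Both C4 and C7 are drawn as stereocentres in it, and neither formal charge remains.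

What the drawing leaves open is how the two bond formations share the path and how high the path climbs. The calculated transition state is endo. To follow the bonds, one convention is needed: bond orders are Wiberg bond orders in the IAO basis. The energies need theirs as well: barriers are counted from the complex of the two partners; unless something else is named they are given in electronic energy, in the gas phase, at B3LYP-D3(BJ)/def2-SVP.

Where on the path does the transition state lie? The transition state comes at 36% of the stretch of the path in which the bonds change. The atoms to look at are C7 and C9, then O1 and C4: 36% into the stretch of the path in which the bonds change, the electronic energy at B3LYP-D3(BJ)/def2-SVP in the gas phase stands at 9.9 kcal/mol above the complex of the two partners; C7-C9 is 2.12 Å long (bond order 0.44), O1-C4 is 2.48 Å long (0.19). For the climb to this saddle point the calculation finds a barrier in electronic energy above the complex of the two partners at B3LYP-D3(BJ)/def2-SVP in the gas phase that comes to 9.9 kcal/mol. Beside it stands a barrier in electronic energy above the complex of the two partners at ωB97M-V/def2-TZVP//B3LYP-D3(BJ)/def2-SVP in the gas phase that comes to 17.8 kcal/mol.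

How far have the bond changes come at this saddle point? Judged by how far the bond changes have come at the transition state, 31% on average (under 40% early, over 60% late), the transition state is early; the per cent of the stretch says where it lies on the way, which is another measure.

Now the two new bonds, C7-C9 and O1-C4: do they change together or one after the other? Along the path O1-C4 lags behind C7-C9. C7-C9 reaches half of its change at 39% of the stretch of the path in which the bonds change, and O1-C4 reaches half of its change at 67% of that stretch. Along the path the bonds change in one stage.

Then look again at C7-C9 and O1-C4: 75% into the stretch of the path in which the bonds change, the electronic energy at B3LYP-D3(BJ)/def2-SVP in the gas phase stands at 10.1 kcal/mol below the complex of the two partners; C7-C9 is 1.60 Å long (bond order 0.94), O1-C4 is 2.01 Å long (0.56). The point at 75% of that stretch is not the path's end: its energy stands 31.1 kcal/mol above the minimum at the product end of the path. The calculation gives a reaction energy in electronic energy between the minima at the two ends of the path at B3LYP-D3(BJ)/def2-SVP in the gas phase that comes to -41.2 kcal/mol. The def2-SVP basis is too small for the bonds of oxidised sulfur. On the same geometries the more reliable ωB97M-V/def2-TZVP gives this step a reaction energy of -34.9 kcal/mol.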